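Which end of the triple bond in `O=[N+]([O-])C#CC(F)(F)F` joins which end of the diene in `ClC1=CCC=C1`? The question arises directly from the labelled structures. In `Cl[C:6]1=[CH:4]C[CH:7]=[CH:9]1` the chlorine stands on C6, C6 is double-bonded to C4, C9 is double-bonded to C7, and a methylene group links C4 to C7, closing a five-membered ring. C4 and C7 are the two ring carbons that can take new bonds. In `O=[N+]([O-])[C:3]#[C:5]C(F)(F)F` the nitro group stands on C3 and the trifluoromethyl group on C5. The two ends of the triple bond carry different groups, and the two ends of the diene have different neighbours: C4 has the chlorine-bearing C6 beside it, and C7 has C9. Two orientations therefore exist.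

The meta path is `Cl[C:6]1=[CH:4]C[CH:7]=[CH:9]1.O=[N+]([O-])[C:3]#[C:5]C(F)(F)F>>O=[N+]([O-])[C:3]1=[C:5](C(F)(F)F)[C@H:7]2C[C@@H:4]1[C:6](Cl)=[CH:9]2`: C4-C3 forms and C7-C5 forms, giving `O=[N+]([O-])C1=C(C(F)(F)F)[C@@H]2C=C(Cl)[C@H]1C2`. The para path is `Cl[C:6]1=[CH:4]C[CH:7]=[CH:9]1.O=[N+]([O-])[C:3]#[C:5]C(F)(F)F>>O=[N+]([O-])[C:3]1=[C:5](C(F)(F)F)[C@H:4]2C[C@@H:7]1[CH:9]=[C:6]2Cl`: here C4-C5 forms and C7-C3 forms, giving `O=[N+]([O-])[C:3]1=[C:5](C(F)(F)F)[C@H:4]2C[C@@H:7]1[CH:9]=[C:6]2Cl`. The remaining bond changes are shared. On each path, C6-C9 rises to a double bond, C4-C6 and C9-C7 each drop to a single bond, and C3-C5, a triple bond in the reactant, is drawn double in the product. On each path, the reacting atoms form a ring of six atoms at the transition state. The fork lies in which carbon of the triple bond meets which ring end.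

Three matters are open. What has happened to the new bonds at each transition state? What barrier does each path have? And in what do the two transition states differ?

The new bonds are the place to start. Charges are IAO charges and bond orders are Wiberg bond orders in the IAO basis, at B3LYP-D3(BJ)/def2-SVP. C4-C5 has made 29% of its change in bond order at the para transition state, and C7-C3 has made 18% of its change in bond order. The opposite pairing comes next. C4-C3 has made 23% of its change in bond order at the meta transition state, and C7-C5 has made 24% of its change in bond order.

Now the barriers. The setting, unless another is named: electronic energy, ωB97M-V/def2-TZVP//B3LYP-D3(BJ)/def2-SVP, the gas phase, with a barrier measured from the separated molecules. The barrier in electronic energy above the separated molecules at ωB97M-V/def2-TZVP//B3LYP-D3(BJ)/def2-SVP in the gas phase on the para path, 4.2 kcal/mol, and that on the meta path, 4.5 kcal/mol, are about the same. Put as a single gap, the barrier in electronic energy above the separated molecules at ωB97M-V/def2-TZVP//B3LYP-D3(BJ)/def2-SVP in the gas phase of the meta path and that of the para path lie 0.3 kcal/mol apart, which counts as about the same. The para path and the meta path lie too close to name a winner.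

What can be said of each transition state on its own? Within the meta pairing, C7-C5 and C4-C3 are about equally far along at the meta transition state. And where do the saddle points stand between the two sides of the reaction? The transition state is early in both paths.

Do the charges on the ring ends tell the paths apart? The two paths are about the same in the charge on C4 and the charge on C7, all at the transition state. The carbons of the former triple bond are the remaining atoms to examine, and they carry the nitro and trifluoromethyl groups. The calculation has -0.09 e on C5 at the para transition state beside 0.00 e on C3. With the pairing reversed, the computed structure has 0.01 e on C3 at the meta transition state beside -0.10 e on C5.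

The two products remain to be compared. The reaction energy in electronic energy between the separate, relaxed molecules of the two sides at ωB97M-V/def2-TZVP//B3LYP-D3(BJ)/def2-SVP in the gas phase on the para path, -58.0 kcal/mol, and that on the meta path, -57.6 kcal/mol, are about the same. One further comparison closes the discussion. The barrier in electronic energy above the separated molecules at B3LYP-D3(BJ)/def2-SVP in the gas phase on the para path, -1.4 kcal/mol, and that on the meta path, -0.8 kcal/mol, are about the same.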